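Take `C[N+:8](C)([C@H:2](C=O)[CH:5]=[CH2:4])[O-:3]>>C[N:8](C)[O:3][CH2:4]/[CH:5]=[CH:2]\C=O`: the bond C4-O3 has to form and the bond C2-N8 has to break. As drawn, from left to right, this step is a [2,3]-Meisenheimer rearrangement of an allylic amine oxide. What is the reactant? N8 carries a formal positive charge, two methyl groups and O3, and O3 carries a formal negative charge. And what sits on C2, the carbon attached to N8? You find one hydrogen, a formyl group and a vinyl group, and C2 is a stereocentre. In that vinyl group, C5 is the carbon on C2 and C4 is the methylene end. Between these carbons, C4-C5 drops to a single bond and C5-C2 rises to a double bond. The product `C[N:8](C)[O:3][CH2:4]/[CH:5]=[CH:2]\C=O` carries no formal charges: C4 is now a methylene group on O3, and the formyl group on C2 stands cis to C4 across the new double bond. Both barriers count from the reactant at its lowest located minimum, at B3LYP-D3(BJ)/def2-SVP in the gas phase, with geometries and harmonic frequencies of that level; in this class one molecule passes through the saddle point. Vibrations keep half a quantum each even at absolute zero: the zero-point energy; its change on the way to the saddle point goes into the barrier. A correction of -0.7 kcal/mol leads from this step's barrier of 5.8 kcal/mol in electronic energy to 5.1 kcal/mol with zero-point energy. Counted over 91 of the class's steps, the correction has a median of -1.5 kcal/mol; the middle four fifths reach from -1.9 kcal/mol to -0.9 kcal/mol; the step told here lies over that range. The rule to carry over: electronic barrier less 1.5 kcal/mol gives the barrier with zero-point energy, within 0.6 kcal/mol for at least four in five counted steps. Here: 4.3 kcal/mol with the median correction, 5.1 kcal/mol by the calculation: 0.8 kcal/mol apart, outside the margin. With the geometries unchanged, a better level, ωB97M-V/def2-TZVP, gives this step an electronic barrier of 14.4 kcal/mol.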